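`O=[C:4]1[O:7][CH2:6][C@H:8]1Cl>>O=[C:4]=[CH:8]Cl.[O:7]=[CH2:6]`

`O=[C:4]1[O:7][CH2:6][C@H:8]1c1ccccn1>>O=[C:4]=[CH:8]c1ccccn1.[O:7]=[CH2:6]`

One class holds both reactions shown: taken from left to right as drawn, either one is a [2+2] cycloreversion of a beta-lactone to a ketene and a carbonyl compound.

One change separates the two structures: the group on C8. In the chloro member that group is a chlorine atom; in the 2-pyridyl member it is a pyridine ring, bonded through the ring carbon next to the ring nitrogen. Now the drawing, for both members at once. Left-hand side: one molecule, a beta-lactone with a four-membered ring. Its ring atoms in sequence are C4, the carbonyl carbon, then O7, then C6, a methylene carbon, then C8, which is bonded to C4 again. Right-hand side: two molecules, a ketene holding C4 and C8, and formaldehyde holding C6 and O7. Two bonds are gone: C8-C6 breaks and O7-C4 breaks. Between the atoms that remain bonded, C8-C4 rises to a double bond and C6-O7 rises to a double bond. Note for later: the changed group is on C8 on both sides, directly on an atom whose bonds change. C8 is a ring atom in the beta-lactone and the terminal carbon of the ketene. In the ring, C4 and C6 are its neighbours, and O7 stands across from it. On the right-hand side the group belongs to the ketene, apart from the formaldehyde.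

What is compared throughout is the electronic reaction energy at B3LYP-D3(BJ)/def2-SVP; for both members the reaction energy is taken between the separate, relaxed molecules of the two sides, right-hand side less left-hand side; which member has the lower, that is the more negative, reaction energy is said only for differences above 1.0 kcal/mol; structures are not part of the comparison: reactants and products are the gas-phase ones in both media.

For the reaction energy in the gas phase the calculation returns 40.7 kcal/mol for the chloro member and 32.2 kcal/mol for the 2-pyridyl member; the two differ by 8.5 kcal/mol, with the 2-pyridyl member the lower.

In a conductor-like polarizable continuum model of acetonitrile the chloro member shows a reaction energy of 41.9 kcal/mol, the 2-pyridyl member one of 31.9 kcal/mol: a difference of 10.0 kcal/mol, and the 2-pyridyl member lies lower.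

Subtracting the chloro member's reaction energy from the 2-pyridyl member's gives the energy of a formal exchange: the 2-pyridyl member's reaction forwards, the chloro member's backwards.

Between the gas phase and the conductor-like model of acetonitrile the shifts in reaction energy are +1.2 kcal/mol for the chloro member, -0.3 kcal/mol for the 2-pyridyl member; the difference was -8.5 kcal/mol and becomes -10.0 kcal/mol: a change of 1.5 kcal/mol.

From 138 reactions of this class 170 pairs were formed and counted: one reaction energy shifts by 0.4 kcal/mol and a pair's difference by 0.5 kcal/mol (median sizes); in eight pairs out of ten the difference changes by 1.0 kcal/mol at most; a lower member is named in the gas phase in 136 pairs; in the conductor-like model of acetonitrile that member stays lower in 129, gives way in none, and the call is too close in 7; this pair is part of that count.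

For one more pair from the class, the difference in the gas phase is kept as the estimate in the conductor-like model of acetonitrile, with 1.0 kcal/mol either way covering eight cases out of ten; the lower member stays the lower in 129 of 136 pairs that can be ranked; for a single reaction energy the median shift, 0.4 kcal/mol, is not above the 0.5 kcal/mol by which a difference changes; the accuracy of the continuum model is not what these counts test.

Held against that rule, this pair's difference changes by 1.5 kcal/mol, outside the rule's 1.0 kcal/mol; the ranking is the same both times: the 2-pyridyl member lies lower in the gas phase and in the conductor-like model of acetonitrile.

How often such an estimate holds was counted on some computed cases of the class; for further cases it may hold less often.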